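Which bonds change when this molecule closes its ring?

Let us read the step slowly, as drawn: `C[N+:4](=[CH2:9])[C-:1](C#N)[C:3](C1CCC1)=[O:8]>>C[N:4]1[CH2:9][O:8][C:3](C2CCC2)=[C:1]1C#N`.

As drawn, from left to right, this step is a ring closure of an acyl azomethine ylide to a 4-oxazoline.

Start at the atoms that will react. N4 carries a formal positive charge and has three partners: a methyl group, the methylene carbon C9 through a double bond, and C1. C1 carries the formal negative charge and bears the cyano group. Its third partner is the carbonyl carbon C3, which holds O8 through a double bond and bears a cyclobutyl group. Read along the drawing, C9, N4, C1, C3 and O8 form an open chain of five atoms, with C9 and O8 at its two ends.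

The new bond C9-O8 joins those ends and closes a five-membered ring. Both formal charges are gone in the product. N4-C9 drops to a single bond, and C3-O8 drops to a single bond. C1-C3 rises to a double bond.

Every structure stays as optimised in the gas phase; a solvent model changes the energy alone; one level serves throughout, B3LYP-D3(BJ)/def2-SVP, and the energies are electronic; every barrier is taken from the reactant at its lowest located minimum.

This step's barrier stands at 11.4 kcal/mol in the gas phase and at 12.3 kcal/mol in a conductor-like polarizable continuum model of acetonitrile, and the shift is +0.9 kcal/mol.

In the class as counted, 43 steps, the shifts centre on a median of +1.2 kcal/mol, with eight of ten inside +0.4 kcal/mol to +2.0 kcal/mol; this step belongs to those counted and lies within that span.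

Where a further step of this class comes in, the class's rule gives that step's barrier in the conductor-like model of acetonitrile as the one in the gas phase plus 1.2 kcal/mol, plus or minus 0.8 kcal/mol, the farthest that the span runs from its median; what the margin covers is the shift's spread among the counted steps, not a model's error; with 0.8 kcal/mol of margin on 1.2 kcal/mol, eight cases of ten share the sign of the shift, while its size runs from +0.4 kcal/mol to +2.0 kcal/mol.

For the step at hand, 11.4 kcal/mol plus 1.2 kcal/mol gives 12.6 kcal/mol, beside 12.3 kcal/mol computed in the conductor-like model of acetonitrile, a distance of 0.3 kcal/mol, inside the margin; without the 1.2 kcal/mol of the rule the gap is 0.9 kcal/mol.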